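Groups around the reacting atoms, read off the drawing: `CONC(=O)Cc1ccc(C2(NC(=O)c3cc4c(ccc(Cl)[c:7]4[Cl:6])n3C)COC2)cc1.Fc1cc[c:1]([O-:9])cc1>>CONC(=O)Cc1ccc(C2(NC(=O)c3cc4c(ccc(Cl)[c:7]4[O:9][c:1]4ccc(F)cc4)n3C)COC2)cc1.[Cl-:6]`. C7 is a carbon of the benzene ring of the indole and bears Cl6. One neighbour of C7 is a ring-fusion carbon; the other is a ring carbon bearing the second chlorine. The ring nitrogen carries a methyl group, and the five-membered ring carries an amide group. On the other partner, O9 has the negative charge and sits on C1, with a fluorine on the ring carbon opposite C1. As drawn, C7-O9 forms and C7-Cl6 breaks, and chloride is the second product. The step is an attack of an anion at an aromatic carbon that bears a halogen.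

What would one expect from the structures alone? The forecaster judged the ring poorly activated, with no nitro or cyano group placed to hold negative charge. It reasoned that the ring nitrogen would donate electrons into the system. The forecaster thought the neighbouring chlorine and the carboxamide would give limited help. The forecaster pictured the phenoxide bound to the acidic amide hydrogens in the reactant, and it reasoned that giving up this binding to reach C7 would raise the barrier. It thought phenoxide a rather weak nucleophile, which should add to the barrier. The forecaster expected oxygen to be substantially bonded to C7 before chloride left, since negative charge would build poorly on the ring. The forecaster expected C7-O9 in the transition structure to stay clearly longer than a finished aryl ether bond. C7-Cl6 should be clearly stretched there, reflecting a substantial loss of chloride.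

Now the geometry. In the reactant the computed structure shows C7-Cl6 at 1.73 Å in the path's first minimum. The saddle point shows C7-O9 measuring 1.77 Å and C7-Cl6 at 1.80 Å at the saddle. The product side has C7-O9 at 1.37 Å at the end of the path. On the forming bond, the blind guess of 1.80 Å for C7-O9 in the transition state proved 0.03 Å too long. The guess of 2.12 Å for C7-Cl6 lay 0.32 Å too long.

Next, the bonding in that same picture. The charges and the Wiberg bond orders were computed with GFN2-xTB. The saddle point carries a C7-O9 bond order of 0.48 in the transition structure, next to a C7-Cl6 bond order of 0.90 and a C1-O9 bond order of 1.20. Which partner gives electrons? The 4-fluorophenoxide has given up charge at the saddle point, and the substrate has taken up charge at the transition state.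

Then the energy, and how high the step stands. OrbMol v2 (a neural network potential) yielded both energies and geometries. Energies are gas-phase electronic energy, measured from the partners' complex, unless said otherwise. For this step the calculation arrives at a barrier that comes to 30.0 kcal/mol. The blind guess of 29.0 kcal/mol for the barrier ended up 1.0 kcal/mol too low. The path was followed from a single initial conformer.

Where do the products lie? The step closes with a reaction energy that comes to -24.6 kcal/mol from one end of the path to the other, with the products still together as one complex. The potential was trained to match ωB97M-V/def2-TZVPD. To agree with DFT on similar steps, the energy of the saddle point was lowered by three tenths of a kcal/mol.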